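In `C[C:2]#[N+:9][CH-:6][C:3](Oc1ccccc1)=[C:4](C)[CH3:7]>>C/[CH:2]=[N:9]/[CH:6]=[C:3](/Oc1ccccc1)[C:4](C)=[CH2:7]`, the left-hand molecule carries two methyl groups on C4, and one of them, C7, holds H7; C3, next to C4, bears a phenoxy group, and C2 bears a methyl group of its own. As drawn, from left to right, this step is a [1,6] shift of hydrogen from a methyl group, cis to the dipole on the far carbon of the vinyl group, to the nitrile carbon of a C-vinyl nitrile ylide, giving a 2-azatriene. The reactant is neutral overall but is drawn with two formal charges, plus on N9 and minus on C6. C6 carries one hydrogen and stands between N9 and C3. C2 is joined to N9 by a triple bond, and C3 is joined to C4 by a double bond. On the product side, no formal charge is drawn. The new bond is H7-C2, and the bond that is gone is H7-C7: H7 passes from C7 to C2. C7, with three hydrogens in the reactant, is a methylene end in the product. C7-C4 rises to a double bond. C4-C3 drops to a single bond. C3-C6 rises to a double bond. The carbon-nitrogen triple bond of the ylide is drawn as a double bond in the azatriene. C2 now has the former H7 and its methyl group as its two other partners. N9 is the second atom of the six-atom chain that runs from C2 to C7 in the product. Electronic energies in the gas phase are used throughout; the two levels differ in how the energy is computed, not in the structures: the geometries are those of B3LYP-D3(BJ)/def2-SVP; reaction energies are differences between the reactant and the product, each at its lowest located minimum. At B3LYP-D3(BJ)/def2-SVP this step's reaction energy is -21.5 kcal/mol; at ωB97M-V/def2-TZVP it is -25.8 kcal/mol; that is a shift of -4.3 kcal/mol. In this class, with 166 steps counted, shifts run from -5.5 kcal/mol to -2.6 kcal/mol in eight cases of ten, with a median of -4.0 kcal/mol; this step, one of those counted, lies inside that span. As to a further step of the class, the reaction energy at ωB97M-V/def2-TZVP is estimated as the one at B3LYP-D3(BJ)/def2-SVP less 4.0 kcal/mol, usually to within 1.5 kcal/mol, that span's farthest reach from its median; that margin is on the change of level alone. On this step: -21.5 kcal/mol less 4.0 kcal/mol gives -25.5 kcal/mol; the calculation at ωB97M-V/def2-TZVP has -25.8 kcal/mol, 0.3 kcal/mol away, inside the margin; the rule aside, 4.3 kcal/mol separates the value at B3LYP-D3(BJ)/def2-SVP from the value at ωB97M-V/def2-TZVP.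

How often such an estimate holds was counted on some computed cases of the class; for further cases it may hold less often.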